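In `C/[N:6]=[CH:4]/[C:5](CC#N)=[CH:3]\[O:9][SiH:7](C)C>>C[N:6](/[CH:4]=[C:5](/CC#N)[CH:3]=[O:9])[SiH:7](C)C`, the bond to be made is N6-Si7 and the bond to be broken is O9-Si7. As drawn, from left to right, this step is a 1,5-shift of a silyl group from oxygen to nitrogen.

What is the molecule on the left? It is `C/[N:6]=[CH:4]/[C:5](=[CH:3]\[O:9][SiH:7](C)C)CC#N`, an imine and a silyl enol ether joined in one chain of five atoms: N6, C4, C5, C3 and O9. The imine double bond lies between N6 and C4, the carbon-carbon double bond lies between C5 and C3, and C4 and C5 are linked by a single bond. Si7 stands on O9, at one end of the chain.

What is the molecule on the right? It is `C[N:6](/[CH:4]=[C:5](\[CH:3]=[O:9])CC#N)[SiH:7](C)C`, an enamine and an aldehyde. Si7 now stands on N6, at the other end of the chain, and O9 is the aldehyde oxygen on C3.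

What becomes of the bonds inside the chain? N6-C4 drops to a single bond, and C5-C3 drops to a single bond. C4-C5 rises to a double bond, and C3-O9 rises to a double bond.

What sits at the reacting atoms? Si7 belongs to a dimethylsilyl group and bears one hydrogen. N6 bears a methyl group, and C5 bears a methylene that carries the cyano group. Neither side has a formal charge.

Each reaction energy is the difference between the reactant and the product, each at its lowest located minimum: what the product side has, less what the reactant side has; everything here is at B3LYP-D3(BJ)/def2-SVP in the gas phase, the geometries and harmonic frequencies too; throughout this class one molecule becomes another; free energies are for ideal gases at 298.15 K, each species at 1 atm. A correction of +1.8 kcal/mol leads from this step's reaction energy of 1.9 kcal/mol in electronic energy to 3.7 kcal/mol in free energy. +1.1 kcal/mol is the entropy term by itself: with the count of molecules unchanged, translation carries over and rotation nearly so; zero-point energy and thermal enthalpy make up the other +0.7 kcal/mol of the correction. Class aside, over 14,077 computed steps in which one molecule becomes another, none larger than 26 non-hydrogen atoms, around a median of 0.0 kcal/mol, four in five of the corrections lie from -1.7 kcal/mol to +2.8 kcal/mol; where no class is known, nothing is added to the electronic reaction energy; keep a margin of 2.8 kcal/mol. Among 66 counted steps of this class the median correction is +1.4 kcal/mol; +0.3 kcal/mol to +2.5 kcal/mol holds four in five; the step told here stands inside that range. For a further step of the class: add 1.4 kcal/mol to its electronic reaction energy to obtain the one in free energy; margin 1.1 kcal/mol (how far that range reaches from its median); both margins are on the correction between the two kinds of energy, neither on the level's own error. This step by the coarser rule: 1.9 kcal/mol unchanged, against 3.7 kcal/mol from the calculation, a gap of 1.8 kcal/mol, inside that rule's margin of 2.8 kcal/mol. With the class's median instead, 1.9 kcal/mol plus 1.4 kcal/mol makes 3.3 kcal/mol, 0.4 kcal/mol away from the computed 3.7 kcal/mol, inside the class's margin of 1.1 kcal/mol; here the class's rule comes nearer.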